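`COC(=O)[C:5]1=[C:9](C)[CH2:4][S@:1](=O)[O:2][CH2:6]1>>COC(=O)[C:5]([C:9](C)=[CH2:4])=[CH2:6].O=[S:1]=[O:2]`

`C[C:9]1=[C:5](c2cccc(F)c2)[CH2:6][O:2][S@@:1](=O)[CH2:4]1>>C[C:9]([C:5](c1cccc(F)c1)=[CH2:6])=[CH2:4].O=[S:1]=[O:2]`

Taken from left to right as drawn, each of the two reactions is a retro-hetero-Diels-Alder loss of sulfur dioxide from a sultine to a diene.

A single group separates the two reactions, the one on C5: the methoxycarbonyl member carries a methoxycarbonyl group there, bound through its carbonyl carbon, and the 3-fluorophenyl member carries a 3-fluorophenyl group, bound through a ring carbon. The left-hand side of each reaction holds one molecule, a six-membered ring that runs C5, C9, C4, S1, O2, C6 and back to C5, with a double bond between C5 and C9, a methyl group on C9 and a further oxygen doubly bound to S1. The right-hand side holds two molecules: an open-chain diene made of C4, C9, C5 and C6, with methylene ends at C4 and C6, and sulfur dioxide, which contains S1 and O2. In both reactions C4-S1 and C6-O2 break, and the ring is gone. C4-C9 rises to a double bond, C5-C6 rises to a double bond, O2-S1 rises to a double bond, and C9-C5 drops to a single bond. The varied group stands on C5 on both sides: a ring atom on the left, an inner carbon of the diene on the right. C5 is itself an atom whose bonds change. C6, an end of a broken bond, is next to it, and C4 and S1 lie further off.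

The structures of reactants and products were optimised once, at B3LYP-D3(BJ)/def2-SVP, and both levels use them; a difference of 1.0 kcal/mol or less is too close to call; above that, the lower reaction energy is the more negative or less positive one; gas phase and electronic energy are common to the four reaction energies; a reaction energy is, for both members, the difference between the separate, relaxed molecules of the two sides, left-hand side subtracted from right-hand side. For the reaction energy at B3LYP-D3(BJ)/def2-SVP the calculation returns 16.9 kcal/mol for the methoxycarbonyl member and 16.7 kcal/mol for the 3-fluorophenyl member; the two differ by 0.2 kcal/mol: too close to call. At B3LYP-D3(BJ)/def2-TZVP the methoxycarbonyl member shows a reaction energy of 7.4 kcal/mol, the 3-fluorophenyl member one of 6.3 kcal/mol; the 3-fluorophenyl member's reaction energy is the lower of the two, by 1.1 kcal/mol. The 3-fluorophenyl member's reaction energy less the methoxycarbonyl member's equals the energy of an exchange on paper, in which the 3-fluorophenyl member's reaction runs forwards and the methoxycarbonyl member's backwards. The step from B3LYP-D3(BJ)/def2-SVP to B3LYP-D3(BJ)/def2-TZVP changes the reaction energy of the methoxycarbonyl member by -9.5 kcal/mol and that of the 3-fluorophenyl member by -10.4 kcal/mol; the difference between the two changes by 0.9 kcal/mol, from -0.2 kcal/mol to -1.1 kcal/mol. In this class, where 306 pairs of 266 reactions are counted, a reaction energy shifts by 10.7 kcal/mol in the median, a difference by 0.3 kcal/mol (sizes only); eight in ten differences change by 0.9 kcal/mol at most; 159 pairs can be ranked at B3LYP-D3(BJ)/def2-SVP, and at B3LYP-D3(BJ)/def2-TZVP the ranking is unchanged in 130, reversed in none and lost, as too close, in 29; this pair was itself counted for the class. Given a further pair from this class, the difference at B3LYP-D3(BJ)/def2-SVP is kept as the estimate at B3LYP-D3(BJ)/def2-TZVP, with 0.9 kcal/mol either way covering eight cases out of ten; the ranking is kept in 130 of 159 ranked pairs; single reaction energies are shifted at least twice as much, 10.7 kcal/mol against 0.3 kcal/mol in the median; what is measured is the change of level, not the error of either level. In this pair the difference changes by 0.9 kcal/mol, within the rule's 0.9 kcal/mol; and a ranking is possible at B3LYP-D3(BJ)/def2-TZVP (the 3-fluorophenyl member lower) but not at B3LYP-D3(BJ)/def2-SVP.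

How often such an estimate holds was counted on some computed cases of the class; for further cases it may hold less often.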